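The ring in which the bonds change has six atoms at the saddle point of this step, `CO[c:2]1o[cH:7][cH:3][cH:8]1.Fc1cc(F)cc(C[CH:4]=[O:6])c1>>CO[C@:2]12O[C@H:7]([CH:3]=[CH:8]1)[O:6][C@@H:4]2Cc1cc(F)cc(F)c1`: C2, C8, C3 and C7 come from `COc1ccco1`, and C4 and O6 come from `O=CCc1cc(F)cc(F)c1`. That saddle point is endo.

The step drawn here, read from left to right, is a hetero-Diels-Alder reaction of a diene with a heterodienophile.

Which atoms meet? In the furan, C2 carries the methoxy group and C7 carries a hydrogen, and the ring oxygen stands between these two carbons. In the other molecule, C4 is the aldehyde carbon, bonded to O6 and to a methylene group that leads to an aryl ring with two fluorines.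

Which bonds change? Two bonds form, C2-C4 and C7-O6. C4-O6 drops to a single bond. Inside the furan, C2-C8 drops to a single bond, C3-C7 drops to a single bond, and C8-C3 rises to a double bond. The ring oxygen stays bonded to both C2 and C7.

Where do the structures come from? The saddle point and the minima on both sides were optimised at B3LYP-D3(BJ)/def2-SVP, and every other level here is a single point on those geometries.

How far does the barrier of this one saddle point shift from level to level? What follows is electronic energy at B3LYP-D3(BJ)/def2-SVP in the gas phase, with each barrier counted from the separated molecules, wherever nothing else is named. The opening level keeps the basis set of the geometry's own level: going from B3LYP-D3(BJ)/def2-SVP to B3LYP/def2-SVP//B3LYP-D3(BJ)/def2-SVP, in electronic energy in the gas phase, raises the barrier, counted from the separated molecules, by 10.3 kcal/mol. Then comes a level with another functional and another basis set: going from B3LYP-D3(BJ)/def2-SVP to M06-2X/def2-TZVP//B3LYP-D3(BJ)/def2-SVP, in electronic energy in the gas phase, raises the barrier, counted from the separated molecules, by 4.0 kcal/mol. The next level keeps that basis set and takes another functional: going from B3LYP-D3(BJ)/def2-SVP to PBE0-D3(BJ)/def2-TZVP//B3LYP-D3(BJ)/def2-SVP, in electronic energy in the gas phase, moves the barrier, counted from the separated molecules, by 0.0 kcal/mol: the two values count as about the same. The remaining two levels share one functional and differ in basis set. With the basis set of the geometry's own level, going from B3LYP-D3(BJ)/def2-SVP to ωB97X-D/def2-SVP//B3LYP-D3(BJ)/def2-SVP, in electronic energy in the gas phase, raises the barrier, counted from the separated molecules, by 1.7 kcal/mol. With the other basis set, going from B3LYP-D3(BJ)/def2-SVP to ωB97X-D/def2-TZVP//B3LYP-D3(BJ)/def2-SVP, in electronic energy in the gas phase, raises the barrier, counted from the separated molecules, by 5.1 kcal/mol.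

What, then, are the barriers themselves? In the calculation, the barrier in electronic energy above the separated molecules in the gas phase, always with the saddle point and the minima on both sides as optimised at B3LYP-D3(BJ)/def2-SVP, comes to 20.5 kcal/mol at B3LYP-D3(BJ)/def2-SVP, 30.8 kcal/mol at B3LYP/def2-SVP, 24.5 kcal/mol at M06-2X/def2-TZVP, 20.5 kcal/mol at PBE0-D3(BJ)/def2-TZVP, 22.2 kcal/mol at ωB97X-D/def2-SVP and 25.6 kcal/mol at ωB97X-D/def2-TZVP.

And what separates the two sides of the step as drawn, with each side relaxed on its own? The geometry's own level has a 0.7 kcal/mol reaction energy in electronic energy between the separate, relaxed molecules of the two sides at B3LYP-D3(BJ)/def2-SVP in the gas phase. Its partner in the basis set comes with a 10.9 kcal/mol reaction energy in electronic energy between the separate, relaxed molecules of the two sides at B3LYP/def2-SVP//B3LYP-D3(BJ)/def2-SVP in the gas phase. Then comes a -0.5 kcal/mol reaction energy in electronic energy between the separate, relaxed molecules of the two sides at M06-2X/def2-TZVP//B3LYP-D3(BJ)/def2-SVP in the gas phase. Next stands a -2.7 kcal/mol reaction energy in electronic energy between the separate, relaxed molecules of the two sides at PBE0-D3(BJ)/def2-TZVP//B3LYP-D3(BJ)/def2-SVP in the gas phase. The pair that shares a functional opens with a -3.1 kcal/mol reaction energy in electronic energy between the separate, relaxed molecules of the two sides at ωB97X-D/def2-SVP//B3LYP-D3(BJ)/def2-SVP in the gas phase. Its second member brings a 1.6 kcal/mol reaction energy in electronic energy between the separate, relaxed molecules of the two sides at ωB97X-D/def2-TZVP//B3LYP-D3(BJ)/def2-SVP in the gas phase.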